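We begin with the drawing on the board: `CC(=O)O[C:2]([CH:9]=[CH2:4])=[CH2:6].C[C:7](C(=O)C(F)(F)F)=[CH2:8]>>CC(=O)O[C:2]1=[CH:9][CH2:4][CH2:8][C@@:7](C)(C(=O)C(F)(F)F)[CH2:6]1`. On the left, an ester oxygen sits on C2, which is doubly bonded to C6 and singly bonded to C9, and C9 is doubly bonded to C4. In the other molecule, C7 carries a methyl group and a trifluoroacetyl group and is doubly bonded to C8.

As drawn, from left to right, this step is a Diels-Alder reaction.

Two bonds form, C4-C8 and C6-C7, and they close a six-membered ring through C2, C9, C4, C8, C7 and C6. C9-C2 rises to a double bond, while C4-C9, C2-C6 and C8-C7 each drop to a single bond. We follow the exo transition state, in which the carbonyl of the trifluoroacetyl group is s-cis to the C8-C7 double bond.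

From the structures one would expect the trifluoromethyl ketone on C7 to make this alkene strongly electron-poor, which should lower the barrier. The forecaster reasoned that the methyl group on C7 and the quaternary centre forming there would partly offset that help. It reasoned that two pi bonds giving way to two sigma bonds should make the step strongly exothermic.

So how high is the climb? Energies are given in electronic energy at ωB97M-V/def2-TZVP//B3LYP-D3(BJ)/def2-SVP in the gas phase and a barrier is counted from the separated molecules, unless something else is named. The calculation arrives at a barrier of 15.7 kcal/mol in electronic energy above the separated molecules at ωB97M-V/def2-TZVP//B3LYP-D3(BJ)/def2-SVP in the gas phase. Turning to that height, the blind forecast of 17.5 kcal/mol for the barrier in electronic energy above the separated molecules at ωB97M-V/def2-TZVP//B3LYP-D3(BJ)/def2-SVP in the gas phase was 1.8 kcal/mol too high, which counts as a hit.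

Now, where do we start the count? The two molecules also form a complex, and the same saddle point then has a barrier of 20.0 kcal/mol in electronic energy above the complex of the two partners at ωB97M-V/def2-TZVP//B3LYP-D3(BJ)/def2-SVP in the gas phase. Counted from the complex of the two partners the barrier in electronic energy at B3LYP-D3(BJ)/def2-SVP in the gas phase is 6.0 kcal/mol higher than counted from the separated molecules. The depth of the complex is no sharp number here: in a double-zeta basis close partners borrow each other's basis functions, and that lowers both the complex and the transition state by a few kcal/mol against the separated molecules.

Next we hold the structures fixed and change the method. Level after level on the same structures (the saddle point and the minima on both sides, from B3LYP-D3(BJ)/def2-SVP), the barrier in electronic energy above the separated molecules in the gas phase reads 7.6 kcal/mol at B3LYP-D3(BJ)/def2-SVP, 10.9 kcal/mol at M06-2X/6-31G(d), 15.3 kcal/mol at M06-2X/def2-TZVP and 15.7 kcal/mol at ωB97M-V/def2-TZVP. For one replacement, in electronic energy in the gas phase, the change from B3LYP-D3(BJ)/def2-SVP to M06-2X/6-31G(d)//B3LYP-D3(BJ)/def2-SVP raises the barrier, counted from the separated molecules, by 3.3 kcal/mol. For the other, in electronic energy in the gas phase, the change from B3LYP-D3(BJ)/def2-SVP to M06-2X/def2-TZVP//B3LYP-D3(BJ)/def2-SVP raises the barrier, counted from the separated molecules, by 7.7 kcal/mol.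

Last come the continuum solvents, and we take the two models of one solvent together: at B3LYP-D3(BJ)/def2-SVP, in electronic energy, a conductor-like polarizable continuum model of acetonitrile in place of the gas phase moves the barrier, counted from the separated molecules, by 0.2 kcal/mol: the two values count as about the same; at B3LYP-D3(BJ)/def2-SVP, in electronic energy, the SMD (solvation model based on density) continuum model of acetonitrile in place of the gas phase moves the barrier, counted from the separated molecules, by 0.3 kcal/mol: the two values count as about the same. The other solvent gets the same treatment: at B3LYP-D3(BJ)/def2-SVP, in electronic energy, a conductor-like polarizable continuum model of toluene in place of the gas phase moves the barrier, counted from the separated molecules, by 0.1 kcal/mol: the two values count as about the same; at B3LYP-D3(BJ)/def2-SVP, in electronic energy, the SMD (solvation model based on density) continuum model of toluene in place of the gas phase moves the barrier, counted from the separated molecules, by 0.0 kcal/mol: the two values count as about the same.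

Where does the step lead? The step delivers a -47.2 kcal/mol reaction energy in electronic energy between the separate, relaxed molecules of the two sides at ωB97M-V/def2-TZVP//B3LYP-D3(BJ)/def2-SVP in the gas phase. The blind forecast of -41.0 kcal/mol for the reaction energy in electronic energy between the separate, relaxed molecules of the two sides at ωB97M-V/def2-TZVP//B3LYP-D3(BJ)/def2-SVP in the gas phase was 6.2 kcal/mol too high. The path closes with a -37.6 kcal/mol reaction energy in electronic energy between the minima at the two ends of the path at ωB97M-V/def2-TZVP//B3LYP-D3(BJ)/def2-SVP in the gas phase. The same path also has a -33.8 kcal/mol reaction energy in electronic energy between the minima at the two ends of the path at B3LYP-D3(BJ)/def2-SVP in the gas phase.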